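Look at what sits on the reacting atoms in `Brc1ccc([C@H:3]2[CH:2]=[CH:1][CH2:9]2)cc1>>Brc1ccc(/[CH:3]=[CH:2]/[CH:1]=[CH2:9])cc1`. C3 carries a para-bromophenyl group and one hydrogen, C9 carries two hydrogens, and C2 and C1 carry one hydrogen each. As drawn, from left to right, this step is an electrocyclic ring opening of a cyclobutene.

Keep the drawing in front of you and we will go through it atom by atom. What is the reactant? It is a ring of four carbons with one double bond in it and one aryl substituent. Which atoms make up that ring? Going round it, you meet C3, C2, C1 and C9, and C9 is bonded back to C3. C2-C1 is the double bond of the ring, and C3-C2, C1-C9 and C3-C9 are its single bonds. C3 is the one ring carbon with a substituent other than hydrogen, and it is drawn as a stereocentre. C2 and C1 are the alkene carbons, and C9 is the methylene carbon of the ring.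

Which bond breaks? C3-C9 breaks, the single bond between the aryl-bearing carbon and the methylene carbon. No other bond breaks, none forms, and the bromine and the benzene ring stay as drawn. What happens to the other ring bonds? C3-C2 rises to a double bond, C1-C9 rises to a double bond, and C2-C1 drops to a single bond. What do you have now? You have an open chain of four carbons with two double bonds. C3 now bears the aryl group and one hydrogen, and its double bond to C2 is drawn trans. C9 is now a methylene end with its two hydrogens.

Both barriers are electronic energies in the gas phase, counted from the reactant at its lowest located minimum, on geometries from B3LYP-D3(BJ)/def2-SVP. This step's barrier reads 27.3 kcal/mol at B3LYP-D3(BJ)/def2-SVP and 25.2 kcal/mol at B3LYP-D3(BJ)/def2-TZVP, a move by -2.1 kcal/mol. In its class, 208 steps computed alike, the same change comes to -2.1 kcal/mol in the median and to between -2.4 kcal/mol and -1.6 kcal/mol in eight of ten: this step lies inside that span. A next step of this class computed alike: its barrier at B3LYP-D3(BJ)/def2-SVP plus the class's median, give or take 0.5 kcal/mol, is what to expect at B3LYP-D3(BJ)/def2-TZVP: it held in eight of ten or more of these steps. For this step the sum is 25.2 kcal/mol and the barrier at B3LYP-D3(BJ)/def2-TZVP 25.2 kcal/mol: 0.0 kcal/mol apart, within the allowance.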